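The forecaster saw the drawn structures and the bonds that change. It saw no number from the calculation. I sit in that same chair and write the step down: `C([N:7](Cc1onc(Cc2c3ccccc3[nH]c2)n1)CCC[CH2:8][Br:2])(C)C>>n1c(Cc2c[nH]c3c2cccc3)nc(C[N+:7]2(C(C)C)[CH2:8]CCC2)o1.[Br-:2]`. As drawn, the step is a displacement of bromide by an amine of the same chain, which closes a ring.

I read the reactant. N7 carries an isopropyl group, a four-carbon chain ending in C8 with Br2, and a methylene tied to the oxadiazole ring. That ring carries a second methylene leading to an indole. Now the product. It holds a five-membered ring with a positive nitrogen, and bromide is the other product. N7-C8 forms. C8-Br2 breaks. That much I commit to from the drawing alone.

The forecaster reasoned that a neutral molecule would turn into a separated pair of charges. It thought this cost would be paid across the whole step, and it thought nothing around the molecule would ease it. The attraction between the new ammonium centre and the departing bromide should offset some of that cost. The forecaster reasoned that the oxadiazolylmethyl group would weaken N7 as a nucleophile and raise the barrier. The forecaster judged C8 an unhindered methylene and bromide a good leaving group. The forecaster concluded with one figure for the barrier. It pictured a transition state with ion-pair character. It expected C8-Br2 to be stretched well beyond a normal length. It expected N7-C8 to be longer than in the product but substantially developed.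

I turn to the calculation. The source of the energies and coordinates is OrbMol v2 (a neural network potential). Barriers count from the path's first minimum, as gas-phase electronic energy, unless said otherwise.

How high is the climb? I get a 23.8 kcal/mol barrier for this ring closure. The blind forecast of 25.0 kcal/mol for the barrier was 1.2 kcal/mol too high. The other energy I note is a reaction energy of 4.0 kcal/mol between the two end minima, the products staying together as an ion pair. The path was followed from one starting conformer.

On to the new bond. The saddle point shows an N7-C8 length of 2.05 Å at the saddle point. The forecast of 2.02 Å for N7-C8 lay 0.03 Å too short. The product has N7-C8 of length 1.54 Å at the end of the path.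

Now I want both bonds in one picture. The Wiberg bond orders were computed with GFN2-xTB. At the saddle point I read N7-C8 with a bond order of 0.34 at the saddle, beside C8-Br2 with a bond order of 0.52.

One bond remains, the one that breaks. The reactant has C8-Br2 at 1.96 Å at the path's start, and the saddle point has C8-Br2 measuring 2.57 Å at the saddle point. The guess of 2.58 Å for C8-Br2 was 0.01 Å too long. The potential approximates ωB97M-V/def2-TZVPD. The uphill reaction energy belongs to the gas phase. A polar solvent stabilises the ammonium and bromide ions, and there such a ring closure runs downhill.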